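`c1ccc([C:9](/[CH:8]=[CH:7]/COC[CH:2]=[CH2:4])=[CH2:6])nc1`

The bonds to make are C7-C2 and C6-C4, and the board shows where they go: `c1ccc([C:9](/[CH:8]=[CH:7]/COC[CH:2]=[CH2:4])=[CH2:6])nc1>>c1ccc([C:9]2=[CH:8][C@H:7]3COC[C@@H:2]3[CH2:4][CH2:6]2)nc1`. No bond breaks outright as drawn. C8-C9 rises to a double bond. C7-C8, C9-C6 and C2-C4 each drop to a single bond. The product as drawn holds a six-membered carbon ring fused to a five-membered ring that contains the ether oxygen. The pyridine ring stays where it was, on C9.

As drawn, from left to right, this step is an intramolecular Diels-Alder reaction.

So what stands open for us? How high is the saddle point above the reactant? When we say "the barrier", which number do we mean, and how far does it move as we change the kind of energy? And where does the step land?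

We need a convention before any energy goes on the board. Energies are given in electronic energy at ωB97M-V/def2-TZVP//B3LYP-D3(BJ)/def2-SVP in the gas phase, unless something else is named, and a barrier is counted from the reactant at its lowest located minimum.

Our starting figure is a barrier in electronic energy above the reactant at its lowest located minimum at ωB97M-V/def2-TZVP//B3LYP-D3(BJ)/def2-SVP in the gas phase that comes to 23.5 kcal/mol. Now we walk through the kinds of energy, one at a time, with the saddle point itself staying put.

Zero-point energy comes next, and here the board carries a barrier in electronic energy with zero-point energy above the reactant at its lowest located minimum at ωB97M-V/def2-TZVP//B3LYP-D3(BJ)/def2-SVP in the gas phase that comes to 24.1 kcal/mol. How large is that move at the level of the geometry? Going from electronic energy to electronic energy with zero-point energy at B3LYP-D3(BJ)/def2-SVP in the gas phase moves the barrier, counted from the reactant at its lowest located minimum, by 0.6 kcal/mol, which counts as about the same.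

Let us take the enthalpy now, where we write a barrier in enthalpy above the reactant at its lowest located minimum at ωB97M-V/def2-TZVP//B3LYP-D3(BJ)/def2-SVP in the gas phase that comes to 22.9 kcal/mol.

The free energy is the next line on the board, and the calculation gives a barrier in free energy (harmonic, 1 atm) above the reactant at its lowest located minimum at ωB97M-V/def2-TZVP//B3LYP-D3(BJ)/def2-SVP in the gas phase that comes to 26.9 kcal/mol. What does this move amount to at the level of the geometry? Going from electronic energy to free energy (harmonic, 1 atm) at B3LYP-D3(BJ)/def2-SVP in the gas phase raises the barrier, counted from the reactant at its lowest located minimum, by 3.4 kcal/mol.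

We can also change how the low modes enter, and that brings us to a barrier in free energy (low modes after Grimme, 1 atm) above the reactant at its lowest located minimum at ωB97M-V/def2-TZVP//B3LYP-D3(BJ)/def2-SVP in the gas phase that comes to 25.8 kcal/mol. At the level of the geometry, going from electronic energy to free energy (low modes after Grimme, 1 atm) at B3LYP-D3(BJ)/def2-SVP in the gas phase raises the barrier, counted from the reactant at its lowest located minimum, by 2.3 kcal/mol.

One choice remains. The standard state of a free energy for a dissolved species is the fixed concentration at which that species is counted. With that choice made for the harmonic treatment, we write a barrier in free energy (harmonic, 1 M) above the reactant at its lowest located minimum at ωB97M-V/def2-TZVP//B3LYP-D3(BJ)/def2-SVP in the gas phase that comes to 26.9 kcal/mol. For the other treatment of the low modes, we write a barrier in free energy (low modes after Grimme, 1 M) above the reactant at its lowest located minimum at ωB97M-V/def2-TZVP//B3LYP-D3(BJ)/def2-SVP in the gas phase that comes to 25.8 kcal/mol.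

Where does the step lead? The step has a reaction energy of -40.1 kcal/mol in electronic energy between the minima at the two ends of the path at ωB97M-V/def2-TZVP//B3LYP-D3(BJ)/def2-SVP in the gas phase. The path shows a reaction energy of -37.8 kcal/mol in electronic energy between the minima at the two ends of the path at B3LYP-D3(BJ)/def2-SVP in the gas phase.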